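Given `C[N:3]([CH2:2]O)[CH2:9][NH2:8]>>O[CH2:2][NH2:8].C[N:3]=[CH2:9]`, with C2-N8 to be made and C2-N3 and C9-N8 to be broken, what is the barrier of this step, and what margin belongs on a further step of its class? What changes in this step is this: a carbon-nitrogen bond forms, two carbon-nitrogen bonds break and a carbon-nitrogen single bond becomes a double bond; the class of this step holds steps that start from one molecule, taken from a public data set and computed anew, that share one pattern of such changes with it. The class takes in which changing bonds share an atom and leaves out all else in a structure; in size the members go up to 10 non-hydrogen atoms. The reactant `C[N:3]([CH2:9][NH2:8])[CH2:2]O` is a single open-chain molecule built round the tertiary amine nitrogen N3. N3 bears three carbon groups: a methyl group, the methylene C2 and the methylene C9. C2 carries a hydroxyl group, and C9 carries the primary amino group whose nitrogen is N8. C2 and N8 stand apart in the drawing, with N3 and C9 between them. C2, N3, C9 and N8 are the reacting atoms, and at the saddle point they form a ring of four atoms. Two molecules result from the one. In `[NH2:8][CH2:2]O`, an aminomethanol, C2 now bears the hydroxyl group and N8. In `[CH2:9]=[N:3]C`, an imine, C9-N3 rises to a double bond, N3 bears the methyl group and C9, and C9 is a terminal methylene. The two barriers are taken from the minimum at the reactant end of the path; one level serves throughout, B3LYP-D3(BJ)/def2-SVP in the gas phase, for geometries and harmonic frequencies too; in this class one molecule passes through the saddle point. A barrier with zero-point energy is the electronic barrier plus the change in the energy that vibrations retain at absolute zero. This step's barrier goes from 88.9 kcal/mol in electronic energy to 84.6 kcal/mol with zero-point energy: by -4.3 kcal/mol. 156 steps counted for the class: a median correction of -2.5 kcal/mol, four in five between -3.6 kcal/mol and -1.6 kcal/mol; this step's correction lies under that range. An estimate for a further step of the class: its electronic barrier with 2.5 kcal/mol taken off, give or take 1.1 kcal/mol; at least four counted steps in five bear that out. Here: 86.4 kcal/mol with the median correction, 84.6 kcal/mol by the calculation: 1.8 kcal/mol apart, outside the margin.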